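Groups at the reacting atoms, read straight off the drawing: `[CH:6]#[N+:5][NH-:9].COC(=O)[C:3](CO)=[CH2:8]>>COC(=O)[C@@:3]1(CO)[CH:6]=[N:5][NH:9][CH2:8]1`.

As drawn, from left to right, this step is a 1,3-dipolar cycloaddition of a nitrile imine to an alkene.

The nitrile imine `[CH:6]#[N+:5][NH-:9]` carries no substituent at all. C6 has one hydrogen and a triple bond to N5, N9 has one hydrogen and the formal minus charge, and N5, with the formal plus charge, sits between them and bears nothing else. All the substitution is on the alkene `[CH2:8]=[C:3](CO)C(=O)OC`. C3 holds two groups, a methyl ester attached through its carbonyl carbon and a hydroxymethyl group, and has no hydrogen. Its partner C8 is a plain methylene end with two hydrogens. The two alkene carbons are therefore unlike as drawn, and the pairing of the ends matters when reading the product.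

That pairing is this: the carbon end of the nitrile imine, C6, goes to the substituted carbon C3, and the nitrogen end, N9, goes to the methylene end C8. Two bonds form, C6-C3 and N9-C8. C6-N5 drops to a double bond. C3-C8 drops to a single bond. The ester and the hydroxymethyl group keep all their own bonds and simply stay on C3.

New in the product `COC(=O)[C@@:3]1(CO)[CH:6]=[N:5][NH:9][CH2:8]1` is an uncharged five-membered ring, running C3, C6, N5, N9, C8. C3 now bears the ester, the hydroxymethyl group and both ring neighbours, and is drawn as a stereocentre of one configuration. C6 keeps its hydrogen, C8 is a ring methylene, and N9 still bears its hydrogen.

Electronic energies in the gas phase, barriers from the complex of the two partners; both levels on geometries from B3LYP-D3(BJ)/def2-SVP. A complex of the two molecules lies 10.8 kcal/mol below them at B3LYP-D3(BJ)/def2-SVP, and the saddle point 0.2 kcal/mol below them: counted from the separated molecules the barrier would be negative, so the barriers here count from the complex. One caution: in a basis of this size each partner borrows the other's basis functions once the two are close, which lowers the complex and the transition state by a few kcal/mol against the separated molecules (basis-set superposition). At B3LYP-D3(BJ)/def2-SVP this step's barrier is 10.6 kcal/mol, at ωB97M-V/def2-TZVP 10.4 kcal/mol: a move by -0.2 kcal/mol. For that change the class's median is +1.8 kcal/mol over 285 steps computed alike; eight of ten lie between +0.5 kcal/mol and +3.1 kcal/mol; this step lies under the lower end of that span. Add the class's median to a barrier at B3LYP-D3(BJ)/def2-SVP: in eight of ten or more of these steps the sum lay within 1.3 kcal/mol of the barrier at ωB97M-V/def2-TZVP; on a next step of the class allow for as much. This step's own sum, 12.4 kcal/mol, misses its barrier at ωB97M-V/def2-TZVP by 2.0 kcal/mol: more than the allowance; without the median added the miss is 0.2 kcal/mol; this step is one of the 285 steps counted.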